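`N[C:2](=[N:1][C:9](=[O:7])[C:8](=O)O)[NH2:4]`

C8-C2 has to be made and C8-C9 has to be broken in the step `N[C:2](=[N:1][C:9](=[O:7])[C:8](=O)O)[NH2:4]>>N[C:2]([N:1]=[C:9]=[O:7])([C:8](=O)O)[NH2:4]`. Its class: steps of two public data sets, computed anew, in which bonds between the same elements form, break and change their order in the same pattern. The reactant, `N[C:2]([NH2:4])=[N:1][C:9](=[O:7])[C:8](=O)O`, is a neutral open-chain molecule with a guanidine unit at one end and a carboxyl group at the other. The guanidine carbon C2 bears three nitrogens: the amino nitrogen N4, a second amino nitrogen that carries no label, and N1, drawn with a double bond to C2. N1 is also bonded to the carbonyl carbon C9, which bears the oxygen O7. C9 is bonded directly to C8, the carbon of the carboxyl group, so the chain of reacting atoms runs C2, N1, C9, C8. C8 bears its own carbonyl oxygen and a hydroxyl group, and neither of these appears among the bonds that change. Both sides of the step are drawn with the same atoms, the same hydrogens on each nitrogen and oxygen, and no formal charges. In the step, C8-C9 breaks, C8-C2 forms, C2-N1 drops to a single bond and C9-N1 rises to a double bond. At the saddle point four of the six labelled atoms, C2, N1, C9 and C8, form a ring, and C9-O7 and C2-N4 lie outside it. The product, `N[C:2]([NH2:4])([N:1]=[C:9]=[O:7])[C:8](=O)O`, has a new isocyanate group, in which C9 has just the two neighbours N1 and O7, and C2 now bears four singly bonded groups: the two amino groups, N1 and the carboxyl group. Barriers from the minimum at the reactant end of the path, in electronic energy, in the gas phase, on geometries optimised at B3LYP-D3(BJ)/def2-SVP. -1.3 kcal/mol: by so much this step's barrier moves from B3LYP/def2-SVP, 64.2 kcal/mol, to B3LYP-D3(BJ)/def2-SVP, 62.9 kcal/mol. In its class, 135 steps computed alike, the same change comes to -0.6 kcal/mol in the median and to between -1.4 kcal/mol and +0.3 kcal/mol in eight of ten: this step lies inside that span. What to allow for on a next step of this class computed alike: 0.9 kcal/mol around the barrier at B3LYP/def2-SVP with the class's median added, as in eight of ten or more of these steps. For this step too the sum came within the allowance: 63.6 kcal/mol, 0.7 kcal/mol from its barrier at B3LYP-D3(BJ)/def2-SVP; taken as it is, the barrier at B3LYP/def2-SVP misses that at B3LYP-D3(BJ)/def2-SVP by 1.3 kcal/mol; this step is itself among the 135 steps counted.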